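`[CH2:9]=[O+:1][O-:7].CC(=O)N(C)[C:4](C)=[CH2:2]`

When the group on C4 of an alkene is varied across four members of one cycloaddition, which quantity at the transition state moves with the barrier, and which does not?

The case is best read from one drawn reaction, here that of the acetyl(methyl)amino member: `[CH2:9]=[O+:1][O-:7].CC(=O)N(C)[C:4](C)=[CH2:2]>>CC(=O)N(C)[C@:4]1(C)[CH2:9][O:1][O:7][CH2:2]1`. On the left stands the three-atom component `[CH2:9]=[O+:1][O-:7]`, with C9 at one end, O1 in the middle and O7 at the other end. This component is the same in all four members. The alkene has a methylene end, C2, and a substituted end, C4. Two bonds form: C9-C4 and O7-C2. C9-O1 drops to a single bond, and C4-C2 drops to a single bond. A ring closes through C4, C9, O1, O7 and C2. The drawn product `CC(=O)N(C)C1(C)COOC1` carries a five-membered ring with an oxygen-oxygen bond.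

What differs between the members sits on C4, the atom that takes up C9. A methyl group stays on C4 throughout, and the second group changes. In `[CH2:2]=[C:4](C)N(C)C(C)=O` a nitrogen stands directly on C4, and that nitrogen carries a methyl group and an acetyl group. In `[CH2:2]=[C:4](C)C1CC1` and `[CH2:2]=[C:4](C)c1ccccc1` the atom on C4 is a ring carbon. The cyclopropyl group is a three-membered ring, and the phenyl group is a six-membered one. In `[CH2:2]=[C:4](C)COC` the atom on C4 is a methylene carbon, which is bonded to an oxygen that carries a methyl group. Three members therefore join carbon to C4 and one joins nitrogen, and two of the three carbon-linked groups are rings. Three questions are open: how high the barriers come out, whether the energy of the overall reaction goes with them, and what the two new bonds look like at the transition state.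

How high is the climb in each case? Unless something else is named, an energy here is an electronic energy at ωB97M-V/def2-TZVP on geometries from B3LYP-D3(BJ)/def2-SVP in the gas phase, and a barrier is counted from the separated molecules. The lowest barriers in electronic energy above the separated molecules at ωB97M-V/def2-TZVP//B3LYP-D3(BJ)/def2-SVP in the gas phase in the series are about the same: -3.1 kcal/mol for the methoxymethyl member and -2.8 kcal/mol for the phenyl member. The calculation places beside these a barrier for the acetyl(methyl)amino member of -1.6 kcal/mol in electronic energy above the separated molecules at ωB97M-V/def2-TZVP//B3LYP-D3(BJ)/def2-SVP in the gas phase. The alkene with the three-membered ring has a barrier for the cyclopropyl member of -0.6 kcal/mol in electronic energy above the separated molecules at ωB97M-V/def2-TZVP//B3LYP-D3(BJ)/def2-SVP in the gas phase. Across the four alkenes there is a range of 2.5 kcal/mol between the lowest and the highest value of the barrier in electronic energy above the separated molecules at ωB97M-V/def2-TZVP//B3LYP-D3(BJ)/def2-SVP in the gas phase in the series.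

The next candidate is the energy of the whole reaction, from the separate molecules to the closed ring. Here, in rising order of the reaction energy in electronic energy between the separate, relaxed molecules of the two sides at ωB97M-V/def2-TZVP//B3LYP-D3(BJ)/def2-SVP in the gas phase: the methoxymethyl member, -70.9 kcal/mol; the cyclopropyl member, -68.6 kcal/mol; the phenyl member, -67.5 kcal/mol, and the acetyl(methyl)amino member, -66.7 kcal/mol, about the same. Does the reaction energy go along with the barrier here? Among the four members, in two of the three pairs that differ in both, the lower barrier in electronic energy above the separated molecules at ωB97M-V/def2-TZVP//B3LYP-D3(BJ)/def2-SVP in the gas phase goes with the lower reaction energy between the separate, relaxed molecules of the two sides, in the other one with the higher: the two do not go one way together; in one further pair the barrier differs though the reaction energy does not. Attention turns to the two new bonds at the transition state.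

By bond order is meant the Wiberg bond order in the IAO basis, at B3LYP-D3(BJ)/def2-SVP. How far has each new bond come? In the member with nitrogen on C4, C9-C4 has made 26% of its change in bond order at the transition state of the acetyl(methyl)amino member, and O7-C2 has made 26% of its change in bond order. The two forming bonds have made 21% of their change in bond order on average at the transition state of the cyclopropyl member, and the two forming bonds have made 21% of their change in bond order on average at the transition state of the methoxymethyl member. The two forming bonds have made 20% of their change in bond order on average at the transition state of the phenyl member. Is one of the two new bonds out in front in any member? O7-C2 and C9-C4 are about equally far along at the transition state of the acetyl(methyl)amino member, and O7-C2 and C9-C4 are about equally far along at the transition state of the phenyl member. At the transition state of the cyclopropyl member, C9-C4 and O7-C2 are about equally far along, and C9-C4 and O7-C2 are about equally far along at the transition state of the methoxymethyl member. As for the place of the saddle point on the path, the transition state is early in all four members.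

One distance remains to be read from the optimised structures, the one between C9 and the atom that bears the varied group. These structures have C9-C4 at 2.34 Å at the transition state of the acetyl(methyl)amino member and C9-C4 at 2.38 Å at the transition state of the cyclopropyl member. Beside them stand C9-C4 at 2.39 Å at the transition state of the methoxymethyl member and C9-C4 at 2.42 Å at the transition state of the phenyl member. Does the C9-C4 distance at the transition state go along with the barrier?

Among the four members, in every pair that differs in both, the lower barrier in electronic energy above the separated molecules at ωB97M-V/def2-TZVP//B3LYP-D3(BJ)/def2-SVP in the gas phase goes with the longer C9-C4 distance at the transition state; in one further pair the barrier differs though that distance does not.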